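All four paths on our board begin from the same two molecules, and we draw those now. On the left goes the dipole `O=C1CC[N+:7](=[CH2:8])[N-:2]1`. Its ring has five members, with a carbonyl group among them. N7 carries the positive formal charge and a double bond to the methylene carbon C8. N2, bonded to N7 and to the carbonyl carbon, carries the negative formal charge. The three atoms C8, N7 and N2 make up the dipole, with N7 as its middle atom. On the right goes the alkene `C[CH:5]=[CH2:1]`: C1 is its methylene end, and C5 is the carbon that bears the methyl group.

Every path joins the two ends of the dipole to the two alkene carbons. Two bonds form, C8-N7 drops to a single bond, and the alkene bond C5-C1 drops to a single bond.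

The fork lies in which end meets which. One orientation is `O=C1CC[N+:7](=[CH2:8])[N-:2]1.C[CH:5]=[CH2:1]>>C[C@@H:5]1[CH2:8][N:7]2CCC(=O)[N:2]2[CH2:1]1`: here C8-C5 forms and N2-C1 forms, the methyl-bearing carbon ends up bonded to carbon, and the product is `C[C@@H]1CN2CCC(=O)N2C1`. The other orientation is `O=C1CC[N+:7](=[CH2:8])[N-:2]1.C[CH:5]=[CH2:1]>>C[C@@H:5]1[N:2]2C(=O)CC[N:7]2[CH2:8][CH2:1]1`: here C8-C1 forms and N2-C5 forms, the methyl-bearing carbon ends up bonded to nitrogen, and the product is `C[C@H]1CCN2CCC(=O)N12`. Each orientation comes with two shapes of transition state, exo and endo, named by the methyl group. We write four names on the board: exo substituted carbon at carbon, endo substituted carbon at nitrogen, endo substituted carbon at carbon, and exo substituted carbon at nitrogen.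

What is open? How far have the new bonds come at each transition state? How high is each barrier? Do orientation and shape separate the barriers? And what do the two products have to do with any of this?

By bond order is meant the Wiberg bond order in the IAO basis, by charge the IAO charge, at B3LYP-D3(BJ)/def2-SVP. We begin with the exo substituted carbon at carbon path. C8-C5 has covered 40% of the way to its product bond order at the transition state of the exo substituted carbon at carbon path, and N2-C1 has covered 31% of the way to its product bond order. Energies come next, and we fix their convention once: what follows is electronic energy at ωB97M-V/def2-TZVP on geometries from B3LYP-D3(BJ)/def2-SVP in the gas phase, with each barrier counted from the separated molecules, wherever nothing else is named. In the calculation we have a barrier of 11.6 kcal/mol in electronic energy above the separated molecules at ωB97M-V/def2-TZVP//B3LYP-D3(BJ)/def2-SVP in the gas phase on the exo substituted carbon at carbon path.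

Now we turn the alkene round and take the endo substituted carbon at nitrogen path. C8-C1 has covered 42% of the way to its product bond order at the transition state of the endo substituted carbon at nitrogen path, and N2-C5 has covered 26% of the way to its product bond order. This path has a barrier of 10.1 kcal/mol in electronic energy above the separated molecules at ωB97M-V/def2-TZVP//B3LYP-D3(BJ)/def2-SVP in the gas phase on the endo substituted carbon at nitrogen path.

The endo substituted carbon at carbon path comes next on the board. C8-C5 has covered 41% of the way to its product bond order at the transition state of the endo substituted carbon at carbon path, and N2-C1 has covered 31% of the way to its product bond order. Here we write down a barrier of 12.6 kcal/mol in electronic energy above the separated molecules at ωB97M-V/def2-TZVP//B3LYP-D3(BJ)/def2-SVP in the gas phase on the endo substituted carbon at carbon path.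

That leaves the exo substituted carbon at nitrogen path. C8-C1 has covered 39% of the way to its product bond order at the transition state of the exo substituted carbon at nitrogen path, and N2-C5 has covered 26% of the way to its product bond order. Its entry on the board is a barrier of 8.3 kcal/mol in electronic energy above the separated molecules at ωB97M-V/def2-TZVP//B3LYP-D3(BJ)/def2-SVP in the gas phase on the exo substituted carbon at nitrogen path.

Now we can set the four side by side. The lowest barrier in electronic energy above the separated molecules at ωB97M-V/def2-TZVP//B3LYP-D3(BJ)/def2-SVP in the gas phase in the series is 8.3 kcal/mol, on the exo substituted carbon at nitrogen path. Across the four we read a range of 4.3 kcal/mol between the lowest and the highest value of the barrier in electronic energy above the separated molecules at ωB97M-V/def2-TZVP//B3LYP-D3(BJ)/def2-SVP in the gas phase in the series. Within the orientation at nitrogen, going from the exo substituted carbon at nitrogen path to the endo substituted carbon at nitrogen path raises the barrier in electronic energy above the separated molecules at ωB97M-V/def2-TZVP//B3LYP-D3(BJ)/def2-SVP in the gas phase by 1.8 kcal/mol, from 8.3 kcal/mol to 10.1 kcal/mol. For this pair, the exo substituted carbon at nitrogen path is favoured over the endo substituted carbon at nitrogen path, of the paths computed. Between the two orientations, the barrier in electronic energy above the separated molecules at ωB97M-V/def2-TZVP//B3LYP-D3(BJ)/def2-SVP in the gas phase on the exo substituted carbon at carbon path, 11.6 kcal/mol, is higher than that on the endo substituted carbon at nitrogen path, 10.1 kcal/mol. As for the place on the path, the transition state is early in all four paths.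

What charges do the alkene carbons carry at these saddle points? For the exo shape of the orientation at carbon we find C5 with a charge of -0.15 e at the transition state of the exo substituted carbon at carbon path, and C1 with a charge of -0.24 e. For the exo shape of the orientation at nitrogen we find C5 with a charge of -0.06 e at the transition state of the exo substituted carbon at nitrogen path, and C1 with a charge of -0.32 e.

Now the two products. In the calculation, in rising order of the reaction energy in electronic energy between the separate, relaxed molecules of the two sides at ωB97M-V/def2-TZVP//B3LYP-D3(BJ)/def2-SVP in the gas phase: the endo substituted carbon at nitrogen path, -46.7 kcal/mol, and the exo substituted carbon at nitrogen path, -46.7 kcal/mol, about the same; the endo substituted carbon at carbon path, -44.5 kcal/mol, and the exo substituted carbon at carbon path, -44.5 kcal/mol, about the same. Does the reaction energy go along with the barrier here? Among the four paths, in every pair that differs in both, the lower barrier in electronic energy above the separated molecules at ωB97M-V/def2-TZVP//B3LYP-D3(BJ)/def2-SVP in the gas phase goes with the lower reaction energy between the separate, relaxed molecules of the two sides; in one further pair the barrier differs though the reaction energy does not.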